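Question: for `C[S:2]C.Cc1ccc([CH2:6][F:4])cc1>>Cc1ccc([CH2:6][S+:2](C)C)cc1.[F-:4]`, what is the barrier of this step, and which numbers can one saddle point carry under that name?

S2-C6 has to form and C6-F4 has to break. S2 is the sulfur of `C[S:2]C`, with two methyl groups on it and no formal charge as drawn. C6 is the methylene carbon of `Cc1ccc([CH2:6][F:4])cc1`, para to the ring's methyl group and bonded to F4. In the product S2 bears three carbon groups and a formal positive charge, and F4 stands alone as a fluoride ion with a formal negative charge. As drawn, from left to right, this step is a bimolecular alkylation of a sulfide by an alkyl halide to a sulfonium salt.

The structures leave the height of the saddle point open. How high does it stand above the complex of the two partners? How far does that height move when the kind of energy changes? How far does it move when the level changes and the geometries stay? Where does the step end?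

Before any height, the convention: energies are given in electronic energy at ωB97M-V/def2-TZVP//B3LYP-D3(BJ)/ma-def2-SVP (with p functions on hydrogen) in a conductor-like polarizable continuum model of acetonitrile, unless something else is named, and a barrier is counted from the complex of the two partners; the geometries were optimised in that medium too. The saddle point carries a 34.7 kcal/mol barrier in electronic energy above the complex of the two partners at ωB97M-V/def2-TZVP//B3LYP-D3(BJ)/ma-def2-SVP (with p functions on hydrogen) in a conductor-like polarizable continuum model of acetonitrile. That figure is the bare electronic energy, the starting rung for every other kind.

Zero-point energy comes in next, and the same saddle point carries a 33.5 kcal/mol barrier in electronic energy with zero-point energy above the complex of the two partners at ωB97M-V/def2-TZVP//B3LYP-D3(BJ)/ma-def2-SVP (with p functions on hydrogen) in a conductor-like polarizable continuum model of acetonitrile. Enthalpy is the next rung, with a 33.1 kcal/mol barrier in enthalpy above the complex of the two partners at ωB97M-V/def2-TZVP//B3LYP-D3(BJ)/ma-def2-SVP (with p functions on hydrogen) in a conductor-like polarizable continuum model of acetonitrile. Free energy comes after enthalpy, and its harmonic form yields a 35.1 kcal/mol barrier in free energy (harmonic, 1 atm) above the complex of the two partners at ωB97M-V/def2-TZVP//B3LYP-D3(BJ)/ma-def2-SVP (with p functions on hydrogen) in a conductor-like polarizable continuum model of acetonitrile.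

The treatment of low modes after Grimme gives each vibration an entropy between that of a harmonic oscillator and that of a free rotor, closer to the rotor the softer the vibration, and it leaves zero-point energy and enthalpy harmonic. That treatment yields a 34.1 kcal/mol barrier in free energy (low modes after Grimme, 1 atm) above the complex of the two partners at ωB97M-V/def2-TZVP//B3LYP-D3(BJ)/ma-def2-SVP (with p functions on hydrogen) in a conductor-like polarizable continuum model of acetonitrile.

The last thing to change is the standard state. With the harmonic treatment the saddle point then carries a 35.1 kcal/mol barrier in free energy (harmonic, 1 M) above the complex of the two partners at ωB97M-V/def2-TZVP//B3LYP-D3(BJ)/ma-def2-SVP (with p functions on hydrogen) in a conductor-like polarizable continuum model of acetonitrile. With low modes after Grimme it carries a 34.1 kcal/mol barrier in free energy (low modes after Grimme, 1 M) above the complex of the two partners at ωB97M-V/def2-TZVP//B3LYP-D3(BJ)/ma-def2-SVP (with p functions on hydrogen) in a conductor-like polarizable continuum model of acetonitrile.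

Now the geometries stay as they are while the level changes. The barrier in electronic energy above the complex of the two partners in a conductor-like polarizable continuum model of acetonitrile, always with the saddle point and the minima on both sides as optimised at B3LYP-D3(BJ)/ma-def2-SVP (with p functions on hydrogen), comes to 23.9 kcal/mol at B3LYP-D3(BJ)/ma-def2-SVP (with p functions on hydrogen), 26.4 kcal/mol at B3LYP-D3(BJ)/def2-TZVP, 30.8 kcal/mol at PBE0-D3(BJ)/def2-TZVP, 34.2 kcal/mol at ωB97X-D/def2-TZVP and 34.7 kcal/mol at ωB97M-V/def2-TZVP.

The step ends on a reaction energy in electronic energy between the minima at the two ends of the path at ωB97M-V/def2-TZVP//B3LYP-D3(BJ)/ma-def2-SVP (with p functions on hydrogen) in a conductor-like polarizable continuum model of acetonitrile that comes to 12.4 kcal/mol. It also carries a reaction energy in electronic energy between the minima at the two ends of the path at B3LYP-D3(BJ)/ma-def2-SVP (with p functions on hydrogen) in a conductor-like polarizable continuum model of acetonitrile that comes to 7.4 kcal/mol.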